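Take the groups on the reacting atoms as they are drawn here: `c1coc([C@H:9]2[CH:8]=[CH:5][CH2:11][CH:4]=[CH:7]2)c1>>c1coc(-[c:9]2[cH:8][cH:5][cH:11][cH:4][cH:7]2)c1.[H][H]`. As drawn, from left to right, this step is a loss of dihydrogen from a cyclohexa-1,4-diene to an arene. What sits on C9? A furan ring, joined through the ring carbon next to its oxygen, and the hydrogen H9. What sits on C11? H11 and a second hydrogen that carries no label, and C11 is a methylene carbon. Between these two atoms the six-membered ring runs along two paths: C9, C8, C5, C11 on one side and C9, C7, C4, C11 on the other. C9 and C11 therefore stand three bonds apart either way round. Each path holds one double bond as drawn, C8-C5 on one side and C4-C7 on the other, and each of these four alkene carbons bears one hydrogen.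

Which bonds must change? Two bonds to hydrogen break, H9-C9 and C11-H11, and the new bond H9-H11 forms, giving dihydrogen. What happens in the carbon ring? C9-C8, C9-C7, C5-C11 and C11-C4, all single as drawn, gain double-bond character. C8-C5 and C4-C7 give up double-bond character. The furan ring keeps all its bonds, and the bond that joins it to C9 stands in both structures. What is new in the product? A benzene ring, with C9 bearing the furyl group and C11 bearing one hydrogen.

The geometries come from B3LYP-D3(BJ)/def2-SVP; the barriers, electronic energies in the gas phase, count from the reactant at its lowest located minimum. This step's barrier is 47.4 kcal/mol at M06-2X/def2-TZVP and 47.3 kcal/mol at ωB97M-V/def2-TZVP: it moves by -0.1 kcal/mol. That move has a median of -0.7 kcal/mol in its class (73 steps computed alike) and runs from -0.9 kcal/mol to -0.4 kcal/mol in eight of ten: this step lies over the upper end of that span. In eight of ten or more of these steps the class's median, added to the barrier at M06-2X/def2-TZVP, gave the barrier at ωB97M-V/def2-TZVP to within 0.3 kcal/mol: on a next step of the class computed alike allow for that much. For this step the sum is 46.7 kcal/mol and the barrier at ωB97M-V/def2-TZVP 47.3 kcal/mol: 0.6 kcal/mol apart, outside the allowance.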